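Reading this as someone who picks reagents, I begin with the drawing: `N#CC[N:2]=[N+:7]=[N-:1].COC(=O)C[C:5]#[CH:4]>>COC(=O)C[c:5]1[n:1][n:7][n:2](CC#N)[cH:4]1`. In the azide, N2 carries a cyanomethyl group, N7 sits in the middle with the formal plus charge, and N1 is the free end with the formal minus charge. In the alkyne, C4 is the terminal carbon with its hydrogen, and C5 carries a methylene group that leads on to the methyl ester.

As drawn, from left to right, this step is a 1,3-dipolar cycloaddition of an azide to an alkyne.

Two new bonds have to form, N2-C4 and N1-C5. The product `COC(=O)C[c:5]1[cH:4][n:2](CC#N)[n:7][n:1]1` is drawn as a five-membered ring of two carbons and three nitrogens. The cyanomethyl group stays on N2, the ester side chain stays on C5, and the hydrogen stays on C4.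

When a paper quotes a barrier for a step like this one, I want to know the level behind it. Here the saddle point and the minima on both sides were optimised at B3LYP-D3(BJ)/def2-SVP, and every other level is a single point on those structures. How far does the barrier shift from one level to the next, and in which direction? What does each level give for the energy between starting materials and product?

Before any energy comes in, energies are given in electronic energy at B3LYP-D3(BJ)/def2-SVP in the gas phase and a barrier is counted from the separated molecules, unless something else is named.

Take the shifts one level at a time. The opening comparison keeps the same geometries and changes the method and basis set: going from B3LYP-D3(BJ)/def2-SVP to B3LYP/6-31G(d)//B3LYP-D3(BJ)/def2-SVP, in electronic energy in the gas phase, raises the barrier, counted from the separated molecules, by 3.9 kcal/mol. Another single point gives a second answer: going from B3LYP-D3(BJ)/def2-SVP to PBE0-D3(BJ)/def2-SVP//B3LYP-D3(BJ)/def2-SVP, in electronic energy in the gas phase, moves the barrier, counted from the separated molecules, by 0.1 kcal/mol: the two values count as about the same. With only the basis set changed from that level, going from B3LYP-D3(BJ)/def2-SVP to PBE0-D3(BJ)/def2-TZVP//B3LYP-D3(BJ)/def2-SVP, in electronic energy in the gas phase, raises the barrier, counted from the separated molecules, by 2.7 kcal/mol. Two levels remain. The first of them is this one: going from B3LYP-D3(BJ)/def2-SVP to M06-2X/def2-TZVP//B3LYP-D3(BJ)/def2-SVP, in electronic energy in the gas phase, raises the barrier, counted from the separated molecules, by 8.5 kcal/mol. Finally, going from B3LYP-D3(BJ)/def2-SVP to ωB97X-D/6-311+G(d,p)//B3LYP-D3(BJ)/def2-SVP, in electronic energy in the gas phase, raises the barrier, counted from the separated molecules, by 5.5 kcal/mol.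

Now the barriers themselves, the figures a paper quotes, in the same order. On its own structures, the saddle point has a barrier that comes to 13.4 kcal/mol in electronic energy above the separated molecules at B3LYP-D3(BJ)/def2-SVP in the gas phase. The next single point yields a barrier that comes to 17.3 kcal/mol in electronic energy above the separated molecules at B3LYP/6-31G(d)//B3LYP-D3(BJ)/def2-SVP in the gas phase. Then comes a barrier that comes to 13.3 kcal/mol in electronic energy above the separated molecules at PBE0-D3(BJ)/def2-SVP//B3LYP-D3(BJ)/def2-SVP in the gas phase. Its partner with the other basis set yields a barrier that comes to 16.1 kcal/mol in electronic energy above the separated molecules at PBE0-D3(BJ)/def2-TZVP//B3LYP-D3(BJ)/def2-SVP in the gas phase. Next stands a barrier that comes to 21.9 kcal/mol in electronic energy above the separated molecules at M06-2X/def2-TZVP//B3LYP-D3(BJ)/def2-SVP in the gas phase. The series closes with a barrier that comes to 18.9 kcal/mol in electronic energy above the separated molecules at ωB97X-D/6-311+G(d,p)//B3LYP-D3(BJ)/def2-SVP in the gas phase.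

That leaves the other end of the reaction, the ring product against the azide and the alkyne. The calculation starts here from a reaction energy of -77.5 kcal/mol in electronic energy between the separate, relaxed molecules of the two sides at B3LYP-D3(BJ)/def2-SVP in the gas phase. The next single point yields a reaction energy of -73.3 kcal/mol in electronic energy between the separate, relaxed molecules of the two sides at B3LYP/6-31G(d)//B3LYP-D3(BJ)/def2-SVP in the gas phase. Then comes a reaction energy of -87.0 kcal/mol in electronic energy between the separate, relaxed molecules of the two sides at PBE0-D3(BJ)/def2-SVP//B3LYP-D3(BJ)/def2-SVP in the gas phase. With the other basis set there is a reaction energy of -80.1 kcal/mol in electronic energy between the separate, relaxed molecules of the two sides at PBE0-D3(BJ)/def2-TZVP//B3LYP-D3(BJ)/def2-SVP in the gas phase. Next stands a reaction energy of -73.4 kcal/mol in electronic energy between the separate, relaxed molecules of the two sides at M06-2X/def2-TZVP//B3LYP-D3(BJ)/def2-SVP in the gas phase. The series closes with a reaction energy of -77.9 kcal/mol in electronic energy between the separate, relaxed molecules of the two sides at ωB97X-D/6-311+G(d,p)//B3LYP-D3(BJ)/def2-SVP in the gas phase.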